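A: How high is the barrier in this ring motion?

B: Start with the drawing. `c1(NC(c2cc(c(F)cc2)S([N:7]2[CH2:2][CH2:1][CH:4]([O:3]C(=O)[C@H](C(C)C)N)[CH2:6][CH2:5]2)(=O)=O)=O)cc(c(c(c1)F)F)F` The moving part is the ring itself, C6-C5-N7-C2-C1-C4, with N7 opposite C4. The step is a piperidine ring leaving its chair. N7 carries a sulfonyl group on a fluorinated aryl ring, and that ring holds an amide arm ending in a second fluorinated aryl ring. C4 carries a valine ester through O3.

A: Where do the numbers come from?

B: Both geometries and energies were taken from a neural network potential, OrbMol v2.

A: Where does O3 stand?

B: In the chair, O3 on C4 is axial. A chair with an axial group need not be the lower of the ring's two chairs.

A: What did the forecaster reason from the drawing alone?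

B: The forecaster began at the crest, a half-chair-like point where several ring torsions nearly eclipsed at once, and took that strain as the source of the barrier. The starting value came from a plain carbon ring of the same size, to be adjusted from there. The forecaster judged N7 flattened by the electron-withdrawing aryl sulfonyl group, with its lone pair drawn toward sulfur, and reasoned that a flatter nitrogen tolerated torsional change around C5-N7 and N7-C2, which trimmed the crest a little. The sulfonyl group and the distant aryl amide arm were treated as spectators, apart from weak dispersion contacts. The forecaster saw mild contacts between O3 and hydrogens on the C5 and C2 side of the chair, and judged that leaving the chair relieved some of them. The valine ester, in this view, rotated away and added little. The final call was a barrier a little below the carbocyclic value.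

A: What did the calculation find?

B: The ring sets out as a chair and finishes as a boat-like form. Values are gas-phase electronic energy, counted from the first minimum. The search located a saddle point 4.5 kcal/mol above the start. The path began from a single initial conformer.

A: How far off was the forecast?

B: On the barrier the forecaster offered 9.2 kcal/mol, which is 4.7 kcal/mol too high.

A: Where does the end lie?

B: The end lies at 0.7 kcal/mol against the start, which counts as level.

A: What does the ring look like at the top?

B: At the saddle point the total pucker of the ring comes to 0.56 Å; it is 0.56 Å in the chair and 0.71 Å in the boat-like form. The sum of the three bond angles at N7 reads 358° at the transition state, against about 345° in the chair and about 360° in the boat-like form.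

A: What stands behind those energies?

B: The potential mimics ωB97M-V/def2-TZVPD.

A: Does the step reach the other chair?

B: The step stops before the inverted chair, which was not computed.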